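`CC(C)[C:8]1=[C:5](Cl)[C:10](=[O:6])[C:2](=[O:9])[O:4]1>>CC(C)[C:8]([C:5](Cl)=[C:10]=[O:6])=[O:4].[C-:2]#[O+:9]`

`CC(=O)c1ccc([C:8]2=[C:5](Cl)[C:10](=[O:6])[C:2](=[O:9])[O:4]2)cc1>>CC(=O)c1ccc([C:8]([C:5](Cl)=[C:10]=[O:6])=[O:4])cc1.[C-:2]#[O+:9]`

The two reactions drawn here belong to one class: read from left to right, each is a loss of carbon monoxide from a furan-2,3-dione to an alpha-oxoketene.

The single change is the group on C8: the isopropyl member has an isopropyl group there, and the 4-acetylphenyl member has a benzene ring with an acetyl group para to the point of attachment. The rest of the drawing is shared, and the atom labels mean the same in both.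

Each reactant is a five-membered ring with one ring oxygen. Going round it: C8 is double-bonded to C5, C5 carries the chlorine, C10 carries the carbonyl oxygen O6, C2 carries the carbonyl oxygen O9, and O4 links C2 back to C8.

O4-C2 breaks and C2-C10 breaks, which takes C2 out of the ring with O9 still attached. Nothing bonds here that was apart in the reactant. In the drawing, O4-C8 rises to a double bond, C5-C8 drops to a single bond, C10-C5 rises to a double bond, and C2-O9 rises to a triple bond.

Position of the group: it sits on C8, which holds neither breaking bond but is next to O4, one end of O4-C2. The acetyl carbonyl of the 4-acetylphenyl member stands further off, across the benzene ring, and is drawn unchanged.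

Products: carbon monoxide, made of C2 and O9, and an open-chain alpha-oxoketene. In that chain C8 is a ketone carbon with O4, still bearing the group, and it is attached to C5, which keeps the chlorine and runs on through C10 to O6 as the ketene end.

Every barrier below is an electronic energy in the gas phase; a gap is called only where it is larger than 1.0 kcal/mol; for either member a barrier is the height above the reactant at its lowest located minimum; the energies at both levels rest on the geometries optimised at B3LYP-D3(BJ)/def2-SVP.

At B3LYP-D3(BJ)/def2-SVP the barrier is 30.7 kcal/mol for the isopropyl member and 35.0 kcal/mol for the 4-acetylphenyl member; the gap is 4.3 kcal/mol, and the lower barrier is the isopropyl member's.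

At ωB97M-V/def2-TZVP one finds a barrier of 31.0 kcal/mol for the isopropyl member and of 32.6 kcal/mol for the 4-acetylphenyl member; the isopropyl member's is the lower by 1.6 kcal/mol.

From B3LYP-D3(BJ)/def2-SVP to ωB97M-V/def2-TZVP the isopropyl member's barrier moves by +0.3 kcal/mol and the 4-acetylphenyl member's by -2.4 kcal/mol; the 4-acetylphenyl member's barrier less the isopropyl member's makes a gap of +4.3 kcal/mol before the change and of +1.6 kcal/mol after, a move of 2.7 kcal/mol.

For the 365 pairs counted in this class, which 258 reactions make up, the same change of level moves a barrier by 0.7 kcal/mol in the median and a pair's gap by 0.5 kcal/mol, sizes without sign; eight of ten gaps move by 1.8 kcal/mol or less; among the 208 pairs with a called gap at B3LYP-D3(BJ)/def2-SVP the order is the same at ωB97M-V/def2-TZVP for 181, the other way round for 2 and too close to call for 25; this pair is one of those counted.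

Where a further pair of the class comes in, carry the gap over from B3LYP-D3(BJ)/def2-SVP to ωB97M-V/def2-TZVP unchanged and allow 1.8 kcal/mol, which covers eight cases of ten; a barrier by itself moves by 0.7 kcal/mol in the median, more than a gap (0.5 kcal/mol) but less than twice as far; the 1.8 kcal/mol comes from the spread of the gaps' moves and says nothing of the error of either level.

Worked on this pair: a move of 2.7 kcal/mol, beyond the allowance of 1.8 kcal/mol; and the order stands: the lower barrier is the isopropyl member's at B3LYP-D3(BJ)/def2-SVP and at ωB97M-V/def2-TZVP.

How often such an estimate holds was counted on some computed cases of the class; for further cases it may hold less often.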